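In `[N-:5]=[N+:9]=[O:8].CC/[CH:7]=[CH:2]/C>>CC[C@H:7]1[O:8][N:9]=[N:5][C@@H:2]1C`, C7 carries an ethyl group and C2 a methyl group, and each of these two alkene carbons also holds one hydrogen. O8 and N5 are the two ends of the other molecule, with N9 between them, and no group sits on any of these three atoms.

Which bonds must change? In the product, O8-C7 and N5-C2 are new bonds, so a ring of five atoms closes, made of C7, O8, N9, N5 and C2. O8-N9 drops to a single bond, and so does C7-C2.

As drawn, from left to right, this step is a 1,3-dipolar cycloaddition of nitrous oxide to an alkene.

Where was the geometry found? The saddle point and the minima on both sides were optimised at B3LYP-D3(BJ)/def2-SVP, and every other level here is a single point on those geometries. At the saddle point the reacting atoms form a ring of five atoms.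

How high is the barrier, and what does each level make of it? What follows is electronic energy at B3LYP-D3(BJ)/def2-SVP in the gas phase, with each barrier counted from the separated molecules, wherever nothing else is named. On that footing the calculation finds a 22.8 kcal/mol barrier at B3LYP-D3(BJ)/def2-SVP in the gas phase, in electronic energy, above the separated molecules. The next level leaves the dispersion term out and comes to a 28.1 kcal/mol barrier at B3LYP/def2-SVP//B3LYP-D3(BJ)/def2-SVP in the gas phase, in electronic energy, above the separated molecules. Keeping that term and changing the basis set yields a 20.4 kcal/mol barrier at B3LYP-D3(BJ)/6-31G(d)//B3LYP-D3(BJ)/def2-SVP in the gas phase, in electronic energy, above the separated molecules.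

Three further levels remain. The first of them carries a 25.5 kcal/mol barrier at M06-2X/6-31G(d)//B3LYP-D3(BJ)/def2-SVP in the gas phase, in electronic energy, above the separated molecules. The second brings a 27.2 kcal/mol barrier at M06-2X/6-311+G(d,p)//B3LYP-D3(BJ)/def2-SVP in the gas phase, in electronic energy, above the separated molecules. The third stands at a 31.0 kcal/mol barrier at M06-2X/def2-TZVP//B3LYP-D3(BJ)/def2-SVP in the gas phase, in electronic energy, above the separated molecules.

What about the two ends of the step? The geometry's own level comes with a -10.1 kcal/mol reaction energy at B3LYP-D3(BJ)/def2-SVP in the gas phase, in electronic energy, between the separate, relaxed molecules of the two sides. Next in the same order stand a -5.4 kcal/mol reaction energy at B3LYP/def2-SVP//B3LYP-D3(BJ)/def2-SVP in the gas phase, in electronic energy, between the separate, relaxed molecules of the two sides and a -14.8 kcal/mol reaction energy at B3LYP-D3(BJ)/6-31G(d)//B3LYP-D3(BJ)/def2-SVP in the gas phase, in electronic energy, between the separate, relaxed molecules of the two sides. The three further levels give a -20.5 kcal/mol reaction energy at M06-2X/6-31G(d)//B3LYP-D3(BJ)/def2-SVP in the gas phase, in electronic energy, between the separate, relaxed molecules of the two sides and a -16.4 kcal/mol reaction energy at M06-2X/6-311+G(d,p)//B3LYP-D3(BJ)/def2-SVP in the gas phase, in electronic energy, between the separate, relaxed molecules of the two sides, and then a -12.7 kcal/mol reaction energy at M06-2X/def2-TZVP//B3LYP-D3(BJ)/def2-SVP in the gas phase, in electronic energy, between the separate, relaxed molecules of the two sides.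

How far does each barrier lie from the one at the geometry's own level? Start with the dispersion term: at B3LYP-D3(BJ)/def2-SVP, in electronic energy, the D3(BJ) dispersion term lowers the barrier, counted from the separated molecules, by 5.3 kcal/mol. Next, with B3LYP-D3(BJ)/def2-SVP as the reference, B3LYP-D3(BJ)/6-31G(d)//B3LYP-D3(BJ)/def2-SVP gives a barrier, counted from the separated molecules, that is 2.4 kcal/mol lower, in electronic energy in the gas phase. For the first of the three further levels, with B3LYP-D3(BJ)/def2-SVP as the reference, M06-2X/6-31G(d)//B3LYP-D3(BJ)/def2-SVP gives a barrier, counted from the separated molecules, that is 2.7 kcal/mol higher, in electronic energy in the gas phase. For the second, with B3LYP-D3(BJ)/def2-SVP as the reference, M06-2X/6-311+G(d,p)//B3LYP-D3(BJ)/def2-SVP gives a barrier, counted from the separated molecules, that is 4.4 kcal/mol higher, in electronic energy in the gas phase. And for the third, with B3LYP-D3(BJ)/def2-SVP as the reference, M06-2X/def2-TZVP//B3LYP-D3(BJ)/def2-SVP gives a barrier, counted from the separated molecules, that is 8.2 kcal/mol higher, in electronic energy in the gas phase.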